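Which groups sit on the reacting atoms? You can read that off the drawing: `CC(C)[SiH2:4][C:3](C)=[O:9]>>CC(C)[SiH2:4][O:9][C:3]C`. The step drawn here, read from left to right, is a 1,2-shift of silicon from carbon to oxygen in an acylsilane.

Start on the left, with `C[C:3](=[O:9])[SiH2:4]C(C)C`. What does C3 carry? You see a methyl group, a double bond to O9 and a single bond to Si4. And Si4? Besides C3, you find two hydrogens and an isopropyl group, attached through its central carbon. O9 has C3 as its one partner. Now take the right side, `C[C:3][O:9][SiH2:4]C(C)C`. What is this molecule? It is a carbene: C3 is drawn with a bond to its methyl group, a bond to O9 and nothing else. O9 now links C3 and Si4. Which bonds change? Si4-O9 is the new bond, and Si4-C3 is gone. Silicon passes from C3 to O9, and C3-O9 drops to a single bond.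

All energies are electronic energies in the gas phase; one set of geometries, optimised at B3LYP-D3(BJ)/def2-SVP, serves both levels; by reaction energy is meant the difference between the reactant and the product, each at its lowest located minimum. This step's reaction energy is 33.2 kcal/mol at B3LYP-D3(BJ)/def2-SVP and 26.6 kcal/mol at ωB97M-V/def2-TZVP; that is a shift of -6.6 kcal/mol. Among the 105 steps counted for this class, the same change of level shifts the reaction energy by -6.6 kcal/mol in the median, by -6.9 kcal/mol to -6.3 kcal/mol in eight of ten; among those counted, this step lies inside that span. With a further step of this class in hand, the estimate of the reaction energy at ωB97M-V/def2-TZVP is the value at B3LYP-D3(BJ)/def2-SVP less 6.6 kcal/mol, give or take 0.3 kcal/mol (how far that span reaches from its median); the margin is on the shift between the two levels alone, not on how accurate either level is. Worked on this step, 33.2 kcal/mol less 6.6 kcal/mol makes 26.6 kcal/mol: the value at ωB97M-V/def2-TZVP, to the tenth.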